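`C[C@H:1](c1ccc([N+](=O)[O-])cc1)/[CH:3]=[CH:6]\[CH:2]=[CH2:5]`

Start with C1. It carries a methyl group, a phenyl ring with a nitro group in the para position, the hydrogen H1 and a chain of four carbons. That chain runs C3, C6, C2, C5, with double bonds between C3 and C6 and between C2 and C5, and C5 is a methylene end. The step as drawn is `C[C@H:1](c1ccc([N+](=O)[O-])cc1)/[CH:3]=[CH:6]\[CH:2]=[CH2:5]>>C/[C:1](c1ccc([N+](=O)[O-])cc1)=[CH:3]/[CH:6]=[CH:2]\[CH3:5]`. Reading across, H1 moves from C1 to C5, and the methylene end becomes a methyl group. H1-C1 breaks and H1-C5 forms. C1-C3 rises to a double bond, and C6-C2 rises to a double bond. C3-C6 drops to a single bond, and C2-C5 drops to a single bond. The methyl group and the nitrophenyl ring stay on C1.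

As drawn, from left to right, this step is a [1,5]-sigmatropic hydrogen shift.

Anyone planning around this step has a few questions. How high is the barrier? Counted from where? How far does the figure move with the method, and with a continuum solvent? And where does the step end up in energy?

For all that comes next, energies are given in electronic energy at ωB97M-V/def2-TZVP//B3LYP-D3(BJ)/def2-SVP in the gas phase and a barrier is counted from the reactant at its lowest located minimum, unless something else is named. For this hydrogen move, the calculation finds a barrier of 37.9 kcal/mol at ωB97M-V/def2-TZVP//B3LYP-D3(BJ)/def2-SVP in the gas phase, in electronic energy, above the reactant at its lowest located minimum.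

There is one molecule here, with no partner to separate from. The path still begins in a minimum of its own at the reactant end. Counted from there, the step has a barrier of 36.0 kcal/mol at ωB97M-V/def2-TZVP//B3LYP-D3(BJ)/def2-SVP in the gas phase, in electronic energy, above the minimum at the reactant end of the path.

Now the method. With the saddle point and the minima on both sides kept as optimised at B3LYP-D3(BJ)/def2-SVP, the barrier in electronic energy above the reactant at its lowest located minimum in the gas phase comes to 33.1 kcal/mol at B3LYP-D3(BJ)/def2-SVP, 33.9 kcal/mol at B3LYP-D3(BJ)/6-31G(d), 37.2 kcal/mol at ωB97X-D/6-311+G(d,p), 37.6 kcal/mol at ωB97X-D/def2-TZVP and 37.9 kcal/mol at ωB97M-V/def2-TZVP.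

Each alternative can be held against the method that made the geometries. For the second entry in that line-up, set against B3LYP-D3(BJ)/def2-SVP, B3LYP-D3(BJ)/6-31G(d)//B3LYP-D3(BJ)/def2-SVP moves the barrier, counted from the reactant at its lowest located minimum, by 0.8 kcal/mol: the two values count as about the same; both barriers are in electronic energy in the gas phase. For the third, set against B3LYP-D3(BJ)/def2-SVP, ωB97X-D/6-311+G(d,p)//B3LYP-D3(BJ)/def2-SVP raises the barrier, counted from the reactant at its lowest located minimum, by 4.1 kcal/mol; both barriers are in electronic energy in the gas phase. For the fourth, set against B3LYP-D3(BJ)/def2-SVP, ωB97X-D/def2-TZVP//B3LYP-D3(BJ)/def2-SVP raises the barrier, counted from the reactant at its lowest located minimum, by 4.5 kcal/mol; both barriers are in electronic energy in the gas phase.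

Solvent comes last, with two models for each of two solvents. Going from the gas phase to a conductor-like polarizable continuum model of acetonitrile at B3LYP-D3(BJ)/def2-SVP, in electronic energy, moves the barrier, counted from the reactant at its lowest located minimum, by 0.7 kcal/mol: the two values count as about the same. With the second model, going from the gas phase to the SMD (solvation model based on density) continuum model of acetonitrile at B3LYP-D3(BJ)/def2-SVP, in electronic energy, moves the barrier, counted from the reactant at its lowest located minimum, by 0.9 kcal/mol: the two values count as about the same. In the other solvent, going from the gas phase to a conductor-like polarizable continuum model of toluene at B3LYP-D3(BJ)/def2-SVP, in electronic energy, moves the barrier, counted from the reactant at its lowest located minimum, by 0.4 kcal/mol: the two values count as about the same. And with the remaining model, going from the gas phase to the SMD (solvation model based on density) continuum model of toluene at B3LYP-D3(BJ)/def2-SVP, in electronic energy, moves the barrier, counted from the reactant at its lowest located minimum, by 0.4 kcal/mol: the two values count as about the same.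

Where does the move of H1 leave the molecule? The step has a reaction energy of -6.9 kcal/mol at B3LYP-D3(BJ)/def2-SVP in the gas phase, in electronic energy, between the minima at the two ends of the path. It also has a reaction energy of -5.4 kcal/mol at ωB97M-V/def2-TZVP//B3LYP-D3(BJ)/def2-SVP in the gas phase, in electronic energy, between the minima at the two ends of the path.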